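`CC(C)(C)[C:5](/[CH:2]=[N:1]/C)=[N+:8]=[N-:4]>>CC(C)(C)[c:5]1[cH:2][n:1](C)[n:4][n:8]1`

`C/[N:1]=[CH:2]/[CH:5]=[N+:8]=[N-:4]>>C[n:1]1[cH:2][cH:5][n:8][n:4]1`

Taken from left to right as drawn, each of the two reactions is a ring closure of an alpha-diazoimine to a 1,2,3-triazole.

The tert-butyl member and the hydrogen member both start from the same open chain: a methyl group on N1, a double bond from N1 to C2, a single bond from C2 to C5, and a diazo unit running from C5 through N8 to N4, with a positive charge on N8 and a negative charge on N4. The right-hand side of each reaction is a triazole, a five-membered ring of three nitrogens and two carbons that carries no formal charges. In both reactions, N1-N4 is the new bond and closes the ring. N1-C2 and C5-N8 drop to single bonds, and C2-C5 rises to a double bond. No pair of atoms joined on the left-hand side comes apart on the right-hand side. One group is changed: C5 carries a tert-butyl group in the tert-butyl member and a hydrogen in the hydrogen member. That group therefore sits on an atom of C2-C5, and one atom away from each end of N1-N4, through C2 on one side and N8 on the other. On the right-hand side it stands on the ring carbon C5, between C2 and N8.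

Neither the kind of energy nor the level changes: each number is an electronic reaction energy at B3LYP-D3(BJ)/def2-SVP; one definition serves both members: right-hand side less left-hand side, taken between the reactant and the product, each at its lowest located minimum; the structures of reactants and products were optimised once, in the gas phase, and both media use them; lower means further towards the negative; at 1.0 kcal/mol or less apart, two reaction energies are too close to call.

For the reaction energy in the gas phase the calculation returns -23.2 kcal/mol for the tert-butyl member and -22.2 kcal/mol for the hydrogen member; the two differ by 1.0 kcal/mol: too close to call.

The tert-butyl member's reaction energy in a conductor-like polarizable continuum model of toluene amounts to -25.6 kcal/mol, the hydrogen member's to -24.5 kcal/mol: a difference of 1.1 kcal/mol, and the tert-butyl member lies lower.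

The difference, the hydrogen member's reaction energy less the tert-butyl member's, is itself a reaction energy: that of a formal exchange, the hydrogen member's reaction run forwards and the tert-butyl member's run backwards.

Putting the conductor-like model of toluene in place of the gas phase shifts the tert-butyl member's reaction energy by -2.4 kcal/mol and the hydrogen member's by -2.3 kcal/mol: the difference goes from +1.0 kcal/mol to +1.1 kcal/mol, a change of 0.1 kcal/mol.

From 31 reactions of this class 31 pairs were formed and counted: a pair's difference changes by a median of 0.5 kcal/mol, against 2.3 kcal/mol for a reaction energy alone, both as sizes; in eight pairs out of ten the change is 0.8 kcal/mol or less; a lower member can be named in the gas phase in 23 pairs: in the conductor-like model of toluene the same member is lower in 23, the other in none, and the call is too close in none; this pair is one of the pairs counted for the class.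

If a further pair from the class is to be judged, estimate the difference in the conductor-like model of toluene by the one in the gas phase; eight times out of ten the two lie within 0.8 kcal/mol; the ranking is kept in 23 of 23 ranked pairs; single reaction energies are shifted at least twice as much, 2.3 kcal/mol against 0.5 kcal/mol in the median; the counts compare one setting with the other and give no verdict on the continuum model.

This pair's own difference changes by 0.1 kcal/mol between the two settings, within the rule's 0.8 kcal/mol; the call is too close in the gas phase; in the conductor-like model of toluene the lower reaction energy belongs to the tert-butyl member.

How often such an estimate holds was counted on some computed cases of the class; for further cases it may hold less often.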